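`CC[N+:9](=[CH2:2])[C-:7](C#N)[C:6](CC(C)C)=[O:4]`

Notes on this ring closure, for later.

C2-O4 has to be made. As drawn, no bond has to be broken outright. N9-C2 drops to a single bond, C6-O4 drops to a single bond, and C7-C6 rises to a double bond. The reaction as drawn: `CC[N+:9](=[CH2:2])[C-:7](C#N)[C:6](CC(C)C)=[O:4]>>CC[N:9]1[CH2:2][O:4][C:6](CC(C)C)=[C:7]1C#N`. As drawn, from left to right, this step is a ring closure of an acyl azomethine ylide to a 4-oxazoline.

Now the left side atom by atom. In `[CH2:2]=[N+:9](CC)[C-:7](C#N)[C:6](=[O:4])CC(C)C` the formal plus charge stands on N9 and the formal minus charge on C7. N9 carries the ethyl group and is doubly bonded to C2, a methylene end. C7 carries the cyano group and is bonded to both N9 and C6. C6 is the carbonyl carbon, with O4 as its oxygen and the isobutyl group as its other substituent. Read along the chain, the atoms run C2, N9, C7, C6, O4, and the two ends of that chain are the two atoms of the new bond.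

On the right, `CC[N:9]1[CH2:2][O:4][C:6](CC(C)C)=[C:7]1C#N` has no formal charges and holds a five-membered ring. Going round it gives N9, C2, O4, C6, C7. The ethyl group stays on N9, the cyano group on C7 and the isobutyl group on C6.

Two conventions before any numbers. Here the level is B3LYP-D3(BJ)/def2-SVP in the gas phase, energies are told in electronic energy and a barrier is measured from the minimum at the reactant end of the path, save where something else is named. Also, by bond order is meant the Wiberg bond order in the IAO basis, by charge the IAO charge.

Along the path the bonds change in one stage. The atoms to look at along the path are C2 and O4: the point at 27% of the stretch of the path in which the bonds change has an electronic energy at B3LYP-D3(BJ)/def2-SVP in the gas phase of 7.6 kcal/mol above the minimum at the reactant end of the path, with 2.24 Å for C2-O4 (bond order 0.23).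

Where does the transition state lie? 49% of the stretch of the path in which the bonds change lies before the transition state.

How far has the forming bond come there? At the transition state the forming bond stands at 35% of its change in bond order; under 40% counts as early and over 60% as late, so it is early; the per cent of the stretch measures something else, the place on the way.

How high is the barrier? The calculation gives an 8.6 kcal/mol barrier at B3LYP-D3(BJ)/def2-SVP in the gas phase, in electronic energy, above the minimum at the reactant end of the path, and beside it stands a 6.7 kcal/mol barrier at ωB97M-V/def2-TZVP//B3LYP-D3(BJ)/def2-SVP in the gas phase, in electronic energy, above the minimum at the reactant end of the path.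

Where along the stretch does C2-O4 reach the middle of its change? C2-O4 reaches half of its change at 62% of the stretch of the path in which the bonds change.

Back to C2 and O4 once more, now towards the far side of the stretch: the point at 96% of the stretch of the path in which the bonds change has an electronic energy at B3LYP-D3(BJ)/def2-SVP in the gas phase of 0.9 kcal/mol below the minimum at the reactant end of the path, with 1.53 Å for C2-O4 (bond order 0.83).

The path goes on beyond the point at 96% of that stretch: the energy there is still 2.5 kcal/mol above the minimum at the product end of the path. For the step as a whole the calculation finds a -3.4 kcal/mol reaction energy at B3LYP-D3(BJ)/def2-SVP in the gas phase, in electronic energy, between the minima at the two ends of the path.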